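`NO[C:4](N)=[O:5].C[CH2:6][OH:9]`

Two new bonds have to form, H9-C4 and H6-O5, and two have to break, O9-H9 and C6-H6. C6-O9 rises to a double bond, and C4-O5 drops to a single bond. In `NO[C:4](N)=[O:5]`, C4 bears O5, an amino group and an oxygen that carries a further amino group. In `C[CH2:6][OH:9]`, C6 bears a methyl group, H6 and O9, and O9 bears H9. H9 passes from O9 to C4, and H6 passes from C6 to O5. What stands on the other side is `C[CH:6]=[O:9]` and `NO[CH:4](N)[OH:5]`. At the saddle point the reacting atoms form a ring of six atoms: H9, C4, O5, H6, C6 and O9.

The saddle point and the minima on both sides were optimised at B3LYP-D3(BJ)/def2-SVP in gas phase; every other level here is a single point on those geometries. How high is the barrier at each level? What reaction energy does each level give? And how far does each barrier stand from the one at the level of the geometry?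

What follows is electronic energy at B3LYP-D3(BJ)/def2-SVP in the gas phase wherever nothing else is named, with each barrier counted from the separated molecules. For the step as drawn, the calculation gives a 68.2 kcal/mol barrier in electronic energy above the separated molecules at B3LYP-D3(BJ)/def2-SVP in the gas phase. The first single point brings a 72.1 kcal/mol barrier in electronic energy above the separated molecules at B3LYP/def2-SVP//B3LYP-D3(BJ)/def2-SVP in the gas phase. From the second single point comes an 80.2 kcal/mol barrier in electronic energy above the separated molecules at M06-2X/def2-TZVP//B3LYP-D3(BJ)/def2-SVP in the gas phase. The third single point returns an 81.0 kcal/mol barrier in electronic energy above the separated molecules at ωB97M-V/def2-TZVP//B3LYP-D3(BJ)/def2-SVP in the gas phase.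

Now the two sides of the step, taken apart from the saddle point. The optimised minima yield a reaction energy in electronic energy between the separate, relaxed molecules of the two sides at B3LYP-D3(BJ)/def2-SVP in the gas phase that comes to 22.2 kcal/mol. The first single point delivers a reaction energy in electronic energy between the separate, relaxed molecules of the two sides at B3LYP/def2-SVP//B3LYP-D3(BJ)/def2-SVP in the gas phase that comes to 22.3 kcal/mol. The second brings a reaction energy in electronic energy between the separate, relaxed molecules of the two sides at M06-2X/def2-TZVP//B3LYP-D3(BJ)/def2-SVP in the gas phase that comes to 21.3 kcal/mol. The third returns a reaction energy in electronic energy between the separate, relaxed molecules of the two sides at ωB97M-V/def2-TZVP//B3LYP-D3(BJ)/def2-SVP in the gas phase that comes to 21.1 kcal/mol.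

Back to the barrier, and to the distance of each single point from the level of the geometry. For the dispersion term, at B3LYP-D3(BJ)/def2-SVP, in electronic energy, the D3(BJ) dispersion term lowers the barrier, counted from the separated molecules, by 4.0 kcal/mol. Turning to the second single point, in electronic energy in the gas phase, the change from B3LYP-D3(BJ)/def2-SVP to M06-2X/def2-TZVP//B3LYP-D3(BJ)/def2-SVP raises the barrier, counted from the separated molecules, by 12.0 kcal/mol. For the third, in electronic energy in the gas phase, the change from B3LYP-D3(BJ)/def2-SVP to ωB97M-V/def2-TZVP//B3LYP-D3(BJ)/def2-SVP raises the barrier, counted from the separated molecules, by 12.8 kcal/mol.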